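Here is the problem we put on the board: `O=[C:4]1[NH:8][CH2:2]C[CH2:3]1>>C1[CH2:3][CH2:2]1.O=[C:4]=[NH:8]`. A five-membered lactam gives a three-membered carbon ring and a small cumulated fragment that holds the oxygen, C4 and N8. How high is the barrier of this step, and what is its reaction energy? In what follows, energies are given in electronic energy with zero-point energy at B97-D3/def2-mSVP in the gas phase, unless something else is named, and a barrier is counted from the reactant as the data set optimised it. The energies at B97-D3/def2-mSVP are those of the data set of Grambow, Pattanaik and Green; the set checked that the motion of the imaginary mode fits the bonds that change and reports no path followed down from the saddle point; bond orders, charges and any energy named at B3LYP-D3(BJ)/def2-SVP are ours, on the data set's geometries.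

We begin by reading the reactant, `O=[C:4]1[NH:8][CH2:2]C[CH2:3]1`. The ring holds five atoms: the carbonyl carbon C4, the nitrogen N8, the methylene C2, an unlabelled methylene, and the methylene C3, which is bonded again to C4. On the other side we see `C1[CH2:3][CH2:2]1` beside `O=[C:4]=[NH:8]`. For the carbonyl and the nitrogen to leave as one piece, the ring has to open at two places. C4-C3 breaks, and C2-N8 breaks. That leaves a chain of three carbons with two open ends, and C3-C2 forms to give the three-membered ring. The reacting atoms C2, C3, C4 and N8 make a ring of four atoms at the saddle point.

Now our questions. What does the geometry of that four-membered arrangement look like? The calculation gives C3-C2 at 2.00 Å and C4-C3 at 1.75 Å and C2-N8 at 2.52 Å at the transition state. For scale, the two bonds that break show a C4-C3 distance of 1.54 Å in the reactant as the data set optimised it and a C2-N8 distance of 1.46 Å, and the new bond shows a C3-C2 distance of 1.51 Å in the products as the data set optimised them together.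

How far has each bond come? To speak of that we need a measure: charges are IAO charges and bond orders are Wiberg bond orders in the IAO basis, at B3LYP-D3(BJ)/def2-SVP on the data set's geometries. On the two breaking bonds the calculation finds that C2-N8 stands at 83% of its change in bond order at the transition state, and that C4-C3 stands at 31% of its change in bond order. For the closing bond, C3-C2 stands at 35% of its change in bond order. Which of the ring-opening bonds is further along? C2-N8 is further along than C4-C3 at the transition state, and C2-N8 is further along than C3-C2 at the transition state.

What happens to the bond that stays inside the departing fragment? For it the calculation gives a bond order of 1.50 for C4-N8 at the transition state.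

Where does the charge sit once C2-N8 is stretched like this? On the nitrogen the calculation gives a charge of -0.34 e on N8 in the reactant as the data set optimised it and then a charge of -0.61 e on N8 at the transition state. On the carbon it is leaving we find a charge of -0.13 e on C2 in the reactant as the data set optimised it and a charge of -0.06 e on C2 at the transition state.

Where does the saddle point lie between the two sides? We find that on average the three forming and breaking bonds stand at 50% of their change in bond order, and this is a central transition state.

And now the question we were asked: how high is it? The calculation gives a barrier of 90.5 kcal/mol in electronic energy with zero-point energy at B97-D3/def2-mSVP in the gas phase (above the reactant as the data set optimised it). For the balance between the two sides it gives a reaction energy of 27.2 kcal/mol in electronic energy with zero-point energy at B97-D3/def2-mSVP in the gas phase (between the two sides as the data set optimised them). For the way back it gives a reverse barrier of 63.3 kcal/mol in electronic energy with zero-point energy at B97-D3/def2-mSVP in the gas phase (above the products as the data set optimised them together, as one complex).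

The answer: a barrier of 90.5 kcal/mol in electronic energy with zero-point energy at B97-D3/def2-mSVP in the gas phase (above the reactant as the data set optimised it); a reaction energy of 27.2 kcal/mol in electronic energy with zero-point energy at B97-D3/def2-mSVP in the gas phase (between the two sides as the data set optimised them).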